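Begin with the drawing, `CCOC(=O)[C:4]1=[C:7](C)[CH2:6][S@@:9](=O)[O:2][CH2:1]1`, and ask what sits on or next to the atoms that react. The ring has six members: C1, O2, S9, C6, C7 and C4. C4 carries the ester group and C7 carries a methyl group, and these two carbons share the one carbon-carbon double bond of the ring. C1 and C6 are methylene carbons, C1 joined to O2 and C6 joined to S9. O2 and S9 are bonded to each other, and S9 bears a second oxygen outside the ring.

What has to happen to these atoms? The reaction as drawn is `CCOC(=O)[C:4]1=[C:7](C)[CH2:6][S@@:9](=O)[O:2][CH2:1]1>>CCOC(=O)[C:4]([C:7](C)=[CH2:6])=[CH2:1].O=[S:9]=[O:2]`. Two bonds break, C6-S9 and C1-O2. C6-C7 and C4-C1 each rise to a double bond, C7-C4 drops to a single bond, and O2-S9 rises to a double bond. The pieces that leave are the diene `C=C(C)C(=C)C(=O)OCC` and sulfur dioxide, `O=S=O`.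

Where, then, is the fork? The bonds offer none: both paths change the very same ones. The two paths go by their names, exo and endo, and in each the reacting atoms form a ring of six atoms at the transition state. What must be known to tell them apart? Two barriers, and then the geometry of two saddle points.

What could anyone expect from the structures alone? The forecaster pictured the sulfinyl oxygen over the forming diene in the endo shape. The forecaster reasoned that its lone pairs and the low-lying antibonding orbital of the sulfur-oxygen bond could interact with the pi system growing across C4 and C7. It argued that such contact should stabilize the endo transition state. It thought that the exo shape would lack this contact and gain less stabilization. It also reasoned that the ester group on C4 should strengthen that attraction. The forecaster expected that the endo path would have the lower barrier, and it guessed a size for the gap between the two.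

Energies come in here: energies are given in electronic energy at ωB97M-V/def2-TZVP//B3LYP-D3(BJ)/def2-SVP in the gas phase and a barrier is counted from the reactant at its lowest located minimum, unless something else is named. For the order of the two paths, the blind forecast that the endo path would have the lower barrier holds: the barrier in electronic energy above the reactant at its lowest located minimum at ωB97M-V/def2-TZVP//B3LYP-D3(BJ)/def2-SVP in the gas phase on the exo path, 25.5 kcal/mol, is higher than that on the endo path, 22.9 kcal/mol. The blind forecast of 2.0 kcal/mol for the gap by which the endo path would lie below the other, both barriers taken in electronic energy above the reactant at its lowest located minimum at ωB97M-V/def2-TZVP//B3LYP-D3(BJ)/def2-SVP in the gas phase, came out 0.6 kcal/mol too small, which counts as a hit.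

What does the comparison of the two barriers amount to? The barrier in electronic energy above the reactant at its lowest located minimum at ωB97M-V/def2-TZVP//B3LYP-D3(BJ)/def2-SVP in the gas phase of the endo path lies 2.6 kcal/mol below that of the exo path. The endo path is favoured over the exo path, of the paths computed.

A sceptic still has to ask whether the two paths end in the same place. Both lead to the same pair of molecules as drawn. The reaction energy in electronic energy between the separate, relaxed molecules of the two sides at ωB97M-V/def2-TZVP//B3LYP-D3(BJ)/def2-SVP in the gas phase on the exo path, 12.1 kcal/mol, and that on the endo path, 12.1 kcal/mol, are about the same.

That leaves the transition states. What has to be known there is how far each of the two breaking bonds has stretched. On the exo path the saddle point has C6-S9 at 2.38 Å and C1-O2 at 1.97 Å at the exo transition state. The endo saddle point has C6-S9 at 2.33 Å and C1-O2 at 1.96 Å at the endo transition state.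

The next measure needs a definition: bond orders are Wiberg bond orders in the IAO basis, at B3LYP-D3(BJ)/def2-SVP. Is one breaking bond in front of the other at either saddle point? C6-S9 and C1-O2 are about equally far along at the exo transition state, and at the endo transition state, C6-S9 and C1-O2 are about equally far along. And where on the path does each saddle point sit? The transition state is central in both paths.

Set side by side, what do the two structures show? The two paths are about the same in the C1-O2 distance, the share of its change in bond order that C6-S9 has made and the share of its change in bond order that C1-O2 has made, all at the transition state. Then there is the other distance: C6-S9 at the exo transition state, 2.38 Å, is longer than that bond at the endo transition state, 2.33 Å.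

One check remains, on the level used for the geometries. The barrier in electronic energy above the reactant at its lowest located minimum at B3LYP-D3(BJ)/def2-SVP in the gas phase on the endo path, 19.1 kcal/mol, is lower than that on the exo path, 20.8 kcal/mol.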